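`CC(C)(C)[C@@H:4](C)[C:7](=O)[N:8]=[N+:1]=[N-:5]`

Look at the reacting atoms and what each one carries. C4 is a saturated carbon with four different neighbours: a hydrogen, a methyl group, a tert-butyl group and C7. C7 is a carbonyl carbon, doubly bonded to its oxygen, and it also carries the azide chain through N8. That chain runs from N8 through N1 to N5, with a formal plus charge on N1 and a formal minus charge on N5. The reactant `C[C@@H](C(=O)N=[N+]=[N-])C(C)(C)C` is therefore an acyl azide. The reaction, with labels on the reacting atoms, runs `CC(C)(C)[C@@H:4](C)[C:7](=O)[N:8]=[N+:1]=[N-:5]>>CC(C)(C)[C@@H:4](C)[N:8]=[C:7]=O.[N:1]#[N:5]`. The step drawn here, read from left to right, is a Curtius rearrangement.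

What do you find on the right-hand side? There are two molecules. One is dinitrogen, `[N:1]#[N:5]`, made of N1 and N5. The other is an isocyanate, `C[C@@H](N=C=O)C(C)(C)C`, and it holds everything else.

Which bonds have to change? Go through the chain atom by atom. N8 starts out bonded to C7 and N1. On the product side it is bonded to C7 and C4. So N8-N1 breaks and C4-N8 forms. Now take C4. Its hydrogen, methyl group and tert-butyl group stay where they are, but its fourth partner changes. C4-C7 breaks, and N8 takes the place of C7 on that carbon. The stereocentre at C4 is drawn with the same handedness on both sides, N8 standing in the position that C7 held.

That makes two bonds that break and one that forms, all in the same step. What about the bonds that stay? Two of them change their order. C7-N8 rises to a double bond, so C7 ends up with two double bonds, one to N8 and one to its oxygen. N1-N5 rises to a triple bond, and the formal charges of the azide chain are gone from the drawn products. The carbonyl oxygen stays on C7 throughout, and the tert-butyl group stays on C4.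

Counted from the minimum at the reactant end of the path, the energies are electronic, at B3LYP-D3(BJ)/def2-SVP in the gas phase; how far a bond has come is measured by the share made of its change in Wiberg bond order from end to end of the path. The barrier comes to 33.9 kcal/mol, the reaction energy to -48.1 kcal/mol. The saddle point in numbers: C4-N8 2.19 Å (bond order 0.15), C4-C7 1.60 Å (bond order 0.77) and N8-N1 1.80 Å (bond order 0.48). The 165 steps of its class, computed alike, have a median of 35% for how far the three forming and breaking bonds have come at the saddle point, and eight of ten lie between 33% and 36%; here it is 34% on the mean: this step lies at the lower edge of that span, within a point of its end. These steps split at their median reaction energy, -47.7 kcal/mol: the more downhill half has its saddle points at a median of 35%, the other half at 35%: within a point of each other: in this class the two halves do not part; this step is of the more downhill half. Its class beside two others computed alike, in the order of their median reaction energies; each gives that median and the median of how far the bonds have come at the saddle points: this step's own class, 165 steps: -47.7 kcal/mol, 35%; 97 steps of the kind a transfer of two hydrogens from an amine borane to a carbonyl group: -15.3 kcal/mol, 38%; 54 steps of the kind an ester pyrolysis (syn elimination of an acid from a carboxylic or carbonic ester): +9.6 kcal/mol, 53%. Eight of ten or more of the steps of this step's class keep within 2 points of its median; allow for as much on a next step of the class. This step's barrier is better taken from ωB97M-V/def2-TZVP, which on the same geometries gives 26.0 kcal/mol. For steps of this kind ωB97M-V/def2-TZVP puts the reaction energy about 8 kcal/mol lower than B3LYP-D3(BJ)/def2-SVP does, which would make it about -56 kcal/mol for this step. At ωB97M-V/def2-TZVP the median reaction energy for this step's class would be about -56 kcal/mol in place of -47.7 kcal/mol.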